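The azide `C[N:2]=[N+:9]=[N-:8]` carries a methyl group on N2, its far end N8 bears no substituent, and the central nitrogen N9 stands between them. The alkene `C[C:7](C)=[CH:4]C1CCC1` has its double bond between C7 and C4. C7 carries two methyl groups, while C4 carries one hydrogen and a cyclobutyl ring. Neither reactant, as drawn, fixes which end of the azide meets which end of the alkene, and two pairings are open.

On the path named methyl-bearing carbon at terminal nitrogen, drawn as `C[N:2]=[N+:9]=[N-:8].C[C:7](C)=[CH:4]C1CCC1>>C[N:2]1[N:9]=[N:8][C:7](C)(C)[C@H:4]1C1CCC1`, the new bonds are N2-C4 and N8-C7. On the path named methyl-bearing carbon at substituted nitrogen, drawn as `C[N:2]=[N+:9]=[N-:8].C[C:7](C)=[CH:4]C1CCC1>>C[N:2]1[N:9]=[N:8][C@H:4](C2CCC2)[C:7]1(C)C`, the new bonds are N2-C7 and N8-C4. Two bonds form on each path, and the reacting atoms make a ring of five atoms at each transition state. C4-C7 and N2-N9 each drop to a single bond. The ring of `C[N:2]1[N:9]=[N:8][C:7](C)(C)[C@H:4]1C1CCC1` joins C7 to N8 and C4 to N2, and that of `C[N:2]1[N:9]=[N:8][C@H:4](C2CCC2)[C:7]1(C)C` joins C7 to N2 and C4 to N8.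

The forecaster reasoned that the filled orbital of the alkene would meet the empty orbital of the azide. It reasoned that the two methyl groups on C7 would push electron density toward C4, and that the filled orbital would be largest there. The forecaster expected the empty orbital to be largest at N8. It judged that N8 with C4 and N2 with C7 would be the best-matched pairing. The forecaster thought that placing C7 next to the methyl-bearing N2 would carry a real penalty, but that this penalty would only trim the gap. The forecaster expected that the methyl-bearing carbon at substituted nitrogen path would have the lower barrier.

Unless the sentence names something else, read every energy as electronic energy at ωB97M-V/def2-TZVP on geometries from B3LYP-D3(BJ)/def2-SVP in the gas phase and every barrier as measured from the separated molecules. The blind forecast that the methyl-bearing carbon at substituted nitrogen path would have the lower barrier does not hold: the barrier in electronic energy above the separated molecules at ωB97M-V/def2-TZVP//B3LYP-D3(BJ)/def2-SVP in the gas phase on the methyl-bearing carbon at substituted nitrogen path, 20.4 kcal/mol, and that on the methyl-bearing carbon at terminal nitrogen path, 20.7 kcal/mol, are about the same.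

In the calculation, the barrier in electronic energy above the separated molecules at ωB97M-V/def2-TZVP//B3LYP-D3(BJ)/def2-SVP in the gas phase of the methyl-bearing carbon at terminal nitrogen path and that of the methyl-bearing carbon at substituted nitrogen path lie 0.3 kcal/mol apart, which counts as about the same. The methyl-bearing carbon at substituted nitrogen path and the methyl-bearing carbon at terminal nitrogen path lie too close to name a winner.

What remains is to look inside the two transition states, and for that purpose by bond order is meant the Wiberg bond order in the IAO basis, at B3LYP-D3(BJ)/def2-SVP. For the pairing of N2 with C4 and N8 with C7, N2-C4 has made 31% of its change in bond order at the transition state of the methyl-bearing carbon at terminal nitrogen path, and N8-C7 has made 37% of its change in bond order. For the pairing of N2 with C7 and N8 with C4, N2-C7 has made 30% of its change in bond order at the transition state of the methyl-bearing carbon at substituted nitrogen path, and N8-C4 has made 37% of its change in bond order. The transition state is early in both paths. Set side by side, the two paths are about the same in the mean share of their change in bond order that the two forming bonds have made and the synchronicity, all at the transition state.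

What differs between the paths as drawn is the ring each one closes, with C7 on N8 in one and on N2 in the other. For these two rings, the reaction energy in electronic energy between the separate, relaxed molecules of the two sides at ωB97M-V/def2-TZVP//B3LYP-D3(BJ)/def2-SVP in the gas phase on the methyl-bearing carbon at substituted nitrogen path, -33.5 kcal/mol, is higher than that on the methyl-bearing carbon at terminal nitrogen path, -34.7 kcal/mol. A second pair of barriers comes from the level of the geometries, where the barrier in electronic energy above the separated molecules at B3LYP-D3(BJ)/def2-SVP in the gas phase on the methyl-bearing carbon at substituted nitrogen path, 14.1 kcal/mol, and that on the methyl-bearing carbon at terminal nitrogen path, 14.3 kcal/mol, are about the same.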